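`COc1ccc([CH:6]=[N+:8]=[N-:9])cc1.CS[CH:2]=[CH2:3]`

The ring of atoms in which the bonds change runs C6, N8, N9, C3, C2 and back to C6: at the saddle point the reacting atoms form a ring of five. Three of them come from the diazo compound `COc1ccc([CH:6]=[N+:8]=[N-:9])cc1`, where C6 carries the methoxyphenyl group and N9 is the terminal nitrogen. The other two come from the alkene `CS[CH:2]=[CH2:3]`, where C2 bears the methylthio group and C3 is the methylene end.

What has to happen for the product `COc1ccc([C@H:6]2[N:8]=[N:9][CH2:3][C@H:2]2SC)cc1` to appear? C6-C2 forms and N9-C3 forms, which joins the two molecules at both ends. C2-C3 drops to a single bond, and so does C6-N8. The formal charges drawn on N8 and N9 in the diazo compound are gone in the product, which has a double bond between these two nitrogen atoms.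

How high is the saddle point of this ring closure, and how does the answer depend on the level at which the energy is evaluated? A convention comes before any energy: what follows is electronic energy at B3LYP-D3(BJ)/def2-SVP in the gas phase wherever nothing else is named, with each barrier counted from the separated molecules. This is also the level at which the saddle point and the minima on both sides were optimised; every other level is a single point on those structures.

At the geometry's own level the step has an 11.1 kcal/mol barrier in electronic energy above the separated molecules at B3LYP-D3(BJ)/def2-SVP in the gas phase. Across the step as a whole, the same treatment yields a -30.3 kcal/mol reaction energy in electronic energy between the separate, relaxed molecules of the two sides at B3LYP-D3(BJ)/def2-SVP in the gas phase.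

What does the other split-valence basis set give with the same functional? The single points come to a 9.4 kcal/mol barrier in electronic energy above the separated molecules at B3LYP-D3(BJ)/6-31G(d)//B3LYP-D3(BJ)/def2-SVP in the gas phase. Against the starting level, in electronic energy in the gas phase, the change from B3LYP-D3(BJ)/def2-SVP to B3LYP-D3(BJ)/6-31G(d)//B3LYP-D3(BJ)/def2-SVP lowers the barrier, counted from the separated molecules, by 1.7 kcal/mol. The reaction energy here is a -33.9 kcal/mol reaction energy in electronic energy between the separate, relaxed molecules of the two sides at B3LYP-D3(BJ)/6-31G(d)//B3LYP-D3(BJ)/def2-SVP in the gas phase.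

What does the triple-zeta basis set give, the functional still kept? The result is a 14.0 kcal/mol barrier in electronic energy above the separated molecules at B3LYP-D3(BJ)/def2-TZVP//B3LYP-D3(BJ)/def2-SVP in the gas phase. Here, in electronic energy in the gas phase, the change from B3LYP-D3(BJ)/def2-SVP to B3LYP-D3(BJ)/def2-TZVP//B3LYP-D3(BJ)/def2-SVP raises the barrier, counted from the separated molecules, by 3.0 kcal/mol. For the whole step the calculation finds a -24.7 kcal/mol reaction energy in electronic energy between the separate, relaxed molecules of the two sides at B3LYP-D3(BJ)/def2-TZVP//B3LYP-D3(BJ)/def2-SVP in the gas phase.

What remains is the other functional with that triple-zeta basis set. It leads to a 12.9 kcal/mol barrier in electronic energy above the separated molecules at PBE0-D3(BJ)/def2-TZVP//B3LYP-D3(BJ)/def2-SVP in the gas phase, beside a -34.5 kcal/mol reaction energy in electronic energy between the separate, relaxed molecules of the two sides at PBE0-D3(BJ)/def2-TZVP//B3LYP-D3(BJ)/def2-SVP in the gas phase. Set against the geometry's own level, in electronic energy in the gas phase, the change from B3LYP-D3(BJ)/def2-SVP to PBE0-D3(BJ)/def2-TZVP//B3LYP-D3(BJ)/def2-SVP raises the barrier, counted from the separated molecules, by 1.8 kcal/mol.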